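`C=[C:8]=[CH:1][C:2](=[O:4])[OH:3]`

The carboxylic acid group of the starting molecule sits on C1: its carbon C2 carries the carbonyl oxygen O4 and the hydroxyl oxygen O3. C1 bears one hydrogen and is doubly bonded to C8, and C8 is doubly bonded in turn to a terminal methylene carbon. The step as drawn is `C=[C:8]=[CH:1][C:2](=[O:4])[OH:3]>>C=[C:8]([OH:3])[CH:1]=[C:2]=[O:4]`.

What has to change between the two sides? The hydroxyl oxygen O3 sits on C2 in the reactant and on C8 in the product, the central carbon of the three-carbon chain. The C2-O3 bond breaks and the O3-C8 bond forms. C1-C8 drops to a single bond, and C2-C1 rises to a double bond. In the product, C2 is doubly bonded to both C1 and O4.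

On which structures do the energies stand? The saddle point and the minima on both sides were optimised at B3LYP-D3(BJ)/def2-SVP. At the saddle point, four of the five labelled atoms form a ring, and a bond that changes only in its computed order lies outside it. M06-2X/def2-TZVP and ωB97M-V/def2-TZVP enter as single points on those optimised structures.

How high is this saddle point above the reactant? The level is B3LYP-D3(BJ)/def2-SVP in the gas phase and the energies are given in electronic energy, unless something else is named; a barrier is counted from the minimum at the reactant end of the path. The calculation arrives at a barrier in electronic energy above the minimum at the reactant end of the path at B3LYP-D3(BJ)/def2-SVP in the gas phase that comes to 48.8 kcal/mol.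

What do the two single points give for the same step? The first yields a barrier in electronic energy above the minimum at the reactant end of the path at M06-2X/def2-TZVP//B3LYP-D3(BJ)/def2-SVP in the gas phase that comes to 52.4 kcal/mol. The second returns a barrier in electronic energy above the minimum at the reactant end of the path at ωB97M-V/def2-TZVP//B3LYP-D3(BJ)/def2-SVP in the gas phase that comes to 49.8 kcal/mol.

Now the two ends of the path: how far apart are the minima of reactant and product? The optimised structures give a reaction energy of 5.3 kcal/mol in electronic energy between the minima at the two ends of the path at B3LYP-D3(BJ)/def2-SVP in the gas phase. The first single point has a reaction energy of 5.2 kcal/mol in electronic energy between the minima at the two ends of the path at M06-2X/def2-TZVP//B3LYP-D3(BJ)/def2-SVP in the gas phase. The second has a reaction energy of 5.7 kcal/mol in electronic energy between the minima at the two ends of the path at ωB97M-V/def2-TZVP//B3LYP-D3(BJ)/def2-SVP in the gas phase.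

Which way, and by how much, does each single point shift the barrier of the optimisation level? For the first single point, going from B3LYP-D3(BJ)/def2-SVP to M06-2X/def2-TZVP//B3LYP-D3(BJ)/def2-SVP, in electronic energy in the gas phase, raises the barrier, counted from the minimum at the reactant end of the path, by 3.6 kcal/mol. For the second, going from B3LYP-D3(BJ)/def2-SVP to ωB97M-V/def2-TZVP//B3LYP-D3(BJ)/def2-SVP, in electronic energy in the gas phase, raises the barrier, counted from the minimum at the reactant end of the path, by 1.1 kcal/mol.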